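`C[c:6]1[n:2][n:3][n:5](-c2cccc([N+](=O)[O-])c2)[n:7]1`

Two groups sit on this ring, and each sits on a reacting atom. C6, the one carbon of the five-membered tetrazole ring, bears a methyl group. N5 bears a phenyl ring, and that phenyl ring carries a nitro group meta to N5. N7 stands between C6 and N5 and bears no substituent, and the pair N2 and N3, on the other side of the ring, bears none either. The step as drawn is `C[c:6]1[n:2][n:3][n:5](-c2cccc([N+](=O)[O-])c2)[n:7]1>>C[C:6]#[N+:7][N-:5]c1cccc([N+](=O)[O-])c1.[N:2]#[N:3]`.

The step drawn here, read from left to right, is a loss of dinitrogen from a 2,5-disubstituted tetrazole to a nitrile imine.

Going round the ring from the carbon that bears the methyl group, the atoms run C6, N2, N3, N5, N7 and back to C6. Two ring bonds break: C6-N2 and N5-N3. These are the two bonds that tie the pair N2 and N3 to the rest of the ring, one on each side of the pair. No bond forms between atoms that were apart in the tetrazole, and no atom comes in from outside: one molecule gives two. The ring is open in the products, and N2 and N3 make up a separate molecule of dinitrogen, with a triple bond as N3-N2. The three remaining ring atoms make an open chain in which N7 is bonded to both C6 and N5. New in that chain is the triple bond C6-N7, with the methyl group still on C6. N7 now bears a formal positive charge, and N5 bears a formal negative charge beside its nitrophenyl group. The tetrazole as drawn has no formal charge on any ring atom. The nitro group is drawn the same way on both sides of the arrow.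

Both barriers count from the minimum at the reactant end of the path, at B3LYP-D3(BJ)/def2-SVP, with geometries and harmonic frequencies of that level, as an ideal gas at 298.15 K and 1 atm; in this class one molecule passes through the saddle point. The Gibbs free energy of activation is the electronic barrier plus the changes in zero-point energy and thermal enthalpy, plus the entropy term, which is minus the temperature times the change in entropy. The barrier goes from 36.9 kcal/mol in electronic energy to 32.7 kcal/mol in free energy: by -4.2 kcal/mol. The entropy term alone comes to -1.3 kcal/mol: a single molecule keeps its translation and nearly all its rotation on the way to the saddle point. Four in five of 56 counted reactions of the class show a correction from -4.9 kcal/mol to -3.9 kcal/mol, median -4.3 kcal/mol; here it lies inside that range. Among these reactions a correction of -4.3 kcal/mol brought the electronic barrier to the one in free energy, within a margin of 0.6 kcal/mol, in at least four cases in five. For this reaction the median correction gives 32.6 kcal/mol, the computed barrier 32.7 kcal/mol: a gap of 0.1 kcal/mol, inside the margin.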